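In `[N-:4]=[N+:3]=[O:2].CC(C)[C:9]1=[CH:1]CCC1>>CC(C)[C@:9]12CCC[C@H:1]1[N:4]=[N:3][O:2]2`, the alkene carbon C9 bears an isopropyl group, while the alkene carbon C1 bears one hydrogen. Each of these carbons also has a ring methylene next to it, and the double bond lies inside a five-membered carbon ring. The other partner is a chain of three atoms, with O2 at one end, N4 at the other and N3 in the middle. N4 carries the formal negative charge and N3 the formal positive one. The step drawn here, read from left to right, is a 1,3-dipolar cycloaddition of nitrous oxide to an alkene. O2-C9 forms and N4-C1 forms. C9-C1 drops to a single bond, and O2-N3 drops to a single bond. The atoms O2, N3, N4, C1 and C9 make up the new ring of five atoms, fused to the carbon ring.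

The forecaster reasoned that this dipole would be the least reactive of the common ones. It reasoned that bending would cost the dipole a great deal of its stabilization. The forecaster judged that the isopropyl group would raise the filled orbital of the alkene a little, and that polarization of the alkene would help somewhat. For the overall change, the forecaster reasoned that two sigma bonds would replace two pi bonds. It expected the sacrificed stability of the dipole and a weak nitrogen-oxygen single bond to offset part of that gain.

Unless something else is named, barriers are counted from the separated molecules and given in electronic energy, in the gas phase, at ωB97M-V/def2-TZVP//B3LYP-D3(BJ)/def2-SVP. On this footing the calculation arrives at a 25.9 kcal/mol barrier at ωB97M-V/def2-TZVP//B3LYP-D3(BJ)/def2-SVP in the gas phase, in electronic energy, above the separated molecules. Concerning the barrier, the blind forecast of 29.0 kcal/mol for the barrier in electronic energy above the separated molecules at ωB97M-V/def2-TZVP//B3LYP-D3(BJ)/def2-SVP in the gas phase turned out 3.1 kcal/mol too high.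

The same saddle point can be quoted in other kinds of energy. Zero-point energy brings a 26.7 kcal/mol barrier at ωB97M-V/def2-TZVP//B3LYP-D3(BJ)/def2-SVP in the gas phase, in electronic energy with zero-point energy, above the separated molecules. Next comes a 25.9 kcal/mol barrier at ωB97M-V/def2-TZVP//B3LYP-D3(BJ)/def2-SVP in the gas phase, in enthalpy, above the separated molecules. Free energy then yields a 38.1 kcal/mol barrier at ωB97M-V/def2-TZVP//B3LYP-D3(BJ)/def2-SVP in the gas phase, in free energy (harmonic, 1 atm), above the separated molecules. The treatment of low modes after Grimme gives each vibration an entropy between that of a harmonic oscillator and that of a free rotor, closer to the rotor the softer the vibration, while zero-point energy and enthalpy stay harmonic. With that treatment the figure is a 38.1 kcal/mol barrier at ωB97M-V/def2-TZVP//B3LYP-D3(BJ)/def2-SVP in the gas phase, in free energy (low modes after Grimme, 1 atm), above the separated molecules. The change of standard state brings a 36.2 kcal/mol barrier at ωB97M-V/def2-TZVP//B3LYP-D3(BJ)/def2-SVP in the gas phase, in free energy (harmonic, 1 M), above the separated molecules and a 36.2 kcal/mol barrier at ωB97M-V/def2-TZVP//B3LYP-D3(BJ)/def2-SVP in the gas phase, in free energy (low modes after Grimme, 1 M), above the separated molecules.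

Turning to the level of theory, the barrier in electronic energy above the separated molecules in the gas phase, always with the saddle point and the minima on both sides as optimised at B3LYP-D3(BJ)/def2-SVP, comes to 19.9 kcal/mol at B3LYP-D3(BJ)/def2-SVP, 17.9 kcal/mol at B3LYP-D3(BJ)/6-31G(d), 28.8 kcal/mol at ωB97X-D/def2-TZVP and 25.9 kcal/mol at ωB97M-V/def2-TZVP. With B3LYP-D3(BJ)/def2-SVP as the reference, B3LYP-D3(BJ)/6-31G(d)//B3LYP-D3(BJ)/def2-SVP gives a barrier, counted from the separated molecules, that is 2.0 kcal/mol lower, in electronic energy in the gas phase. Likewise, with B3LYP-D3(BJ)/def2-SVP as the reference, ωB97X-D/def2-TZVP//B3LYP-D3(BJ)/def2-SVP gives a barrier, counted from the separated molecules, that is 8.9 kcal/mol higher, in electronic energy in the gas phase.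

Continuum solvent comes last. The barrier, counted from the separated molecules, falls by 1.1 kcal/mol on the way from the gas phase into the SMD (solvation model based on density) continuum model of acetonitrile, at B3LYP-D3(BJ)/def2-SVP, in electronic energy. Also, the barrier, counted from the separated molecules, moves by 0.3 kcal/mol on the way from the gas phase into a conductor-like polarizable continuum model of acetonitrile, at B3LYP-D3(BJ)/def2-SVP, in electronic energy: the two values count as about the same. For the other solvent, the barrier, counted from the separated molecules, moves by 0.1 kcal/mol on the way from the gas phase into a conductor-like polarizable continuum model of toluene, at B3LYP-D3(BJ)/def2-SVP, in electronic energy: the two values count as about the same. With the density-based model, the barrier, counted from the separated molecules, moves by 0.2 kcal/mol on the way from the gas phase into the SMD (solvation model based on density) continuum model of toluene, at B3LYP-D3(BJ)/def2-SVP, in electronic energy: the two values count as about the same.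

The path ends with a reaction energy of -14.8 kcal/mol at ωB97M-V/def2-TZVP//B3LYP-D3(BJ)/def2-SVP in the gas phase, in electronic energy, between the minima at the two ends of the path. Beside it stands a reaction energy of -8.4 kcal/mol at B3LYP-D3(BJ)/def2-SVP in the gas phase, in electronic energy, between the minima at the two ends of the path. The calculation also has a reaction energy of -17.7 kcal/mol at ωB97M-V/def2-TZVP//B3LYP-D3(BJ)/def2-SVP in the gas phase, in electronic energy, between the separate, relaxed molecules of the two sides. The blind forecast of -16.0 kcal/mol for the reaction energy in electronic energy between the separate, relaxed molecules of the two sides at ωB97M-V/def2-TZVP//B3LYP-D3(BJ)/def2-SVP in the gas phase turned out 1.7 kcal/mol too high, which counts as a hit.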